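I start with the drawing: `C=CC[N:1]=[N+:4]=[N-:2].CCOC[C:8]#[CH:7]>>C=CC[n:1]1[n:4][n:2][cH:7][c:8]1COCC`. N1 carries the allyl group. N4 is the central nitrogen of the azide and N2 is its terminal nitrogen. C8 carries the ethoxymethyl group, and C7 carries a hydrogen.

The step drawn here, read from left to right, is a 1,3-dipolar cycloaddition of an azide to an alkyne.

Two bonds form: N1-C8 and N2-C7. The ring in the product has five atoms: N1, N4, N2, C7 and C8. I commit to that connectivity and move on.

Now the height of the barrier, judged from the structures alone. The forecaster judged the allyl group and the ethoxymethyl group to be electronically mild. It reasoned that the ethoxymethyl group was weakly inductive and unconjugated with the triple bond. The forecaster concluded that the alkyne was essentially unactivated. It expected a large frontier orbital gap and a barrier to match. It reasoned that the orientation drawn brought the ether arm near the allyl arm, and it expected a penalty from that.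

The overall energy change needs a view too. The forecaster reasoned that two pi bonds would be traded for two sigma bonds and that the new ring would add its own stabilization. It expected the step to run downhill.

Time for numbers. The setting, unless another is named: electronic energy, ωB97M-V/def2-TZVP//B3LYP-D3(BJ)/def2-SVP, the gas phase, with a barrier measured from the separated molecules.

The calculation gives a 17.3 kcal/mol barrier above the separated molecules, in electronic energy at ωB97M-V/def2-TZVP//B3LYP-D3(BJ)/def2-SVP in the gas phase. The blind forecast of 25.0 kcal/mol for the barrier in electronic energy above the separated molecules at ωB97M-V/def2-TZVP//B3LYP-D3(BJ)/def2-SVP in the gas phase proved 7.7 kcal/mol too high.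

I go through the kinds of energy in turn. Zero-point energy is the vibrational energy that a molecule keeps even at absolute zero. Adding that term, I reach an 18.4 kcal/mol barrier above the separated molecules, in electronic energy with zero-point energy at ωB97M-V/def2-TZVP//B3LYP-D3(BJ)/def2-SVP in the gas phase. At B3LYP-D3(BJ)/def2-SVP in the gas phase, electronic energy with zero-point energy in place of electronic energy raises the barrier, counted from the separated molecules, by 1.1 kcal/mol.

Enthalpy is my next stop, with a 17.8 kcal/mol barrier above the separated molecules, in enthalpy at ωB97M-V/def2-TZVP//B3LYP-D3(BJ)/def2-SVP in the gas phase. At B3LYP-D3(BJ)/def2-SVP in the gas phase, enthalpy in place of electronic energy moves the barrier, counted from the separated molecules, by 0.5 kcal/mol: the two values count as about the same.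

Free energy comes now, and the harmonic treatment yields a 31.6 kcal/mol barrier above the separated molecules, in free energy (harmonic, 1 atm) at ωB97M-V/def2-TZVP//B3LYP-D3(BJ)/def2-SVP in the gas phase. At B3LYP-D3(BJ)/def2-SVP in the gas phase, free energy (harmonic, 1 atm) in place of electronic energy raises the barrier, counted from the separated molecules, by 14.3 kcal/mol.

The treatment of low modes is the next choice, and here I get a 32.2 kcal/mol barrier above the separated molecules, in free energy (low modes after Grimme, 1 atm) at ωB97M-V/def2-TZVP//B3LYP-D3(BJ)/def2-SVP in the gas phase.

The standard state is the last choice. The harmonic treatment then yields a 29.7 kcal/mol barrier above the separated molecules, in free energy (harmonic, 1 M) at ωB97M-V/def2-TZVP//B3LYP-D3(BJ)/def2-SVP in the gas phase. The Grimme treatment arrives at a 30.3 kcal/mol barrier above the separated molecules, in free energy (low modes after Grimme, 1 M) at ωB97M-V/def2-TZVP//B3LYP-D3(BJ)/def2-SVP in the gas phase.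

I turn to where the step leads. The path delivers a reaction energy of -74.0 kcal/mol between the minima at the two ends of the path, in electronic energy at ωB97M-V/def2-TZVP//B3LYP-D3(BJ)/def2-SVP in the gas phase. A second value stands at a reaction energy of -72.3 kcal/mol between the minima at the two ends of the path, in electronic energy at B3LYP-D3(BJ)/def2-SVP in the gas phase. I also note a reaction energy of -77.9 kcal/mol between the separate, relaxed molecules of the two sides, in electronic energy at ωB97M-V/def2-TZVP//B3LYP-D3(BJ)/def2-SVP in the gas phase. The blind forecast of -62.0 kcal/mol for the reaction energy in electronic energy between the separate, relaxed molecules of the two sides at ωB97M-V/def2-TZVP//B3LYP-D3(BJ)/def2-SVP in the gas phase proved 15.9 kcal/mol too high.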